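`[CH2:7]=[NH+:8][CH2-:2].[CH4:3]`

The bonds to make are C2-C3 and C7-H3, and the bond to break is C3-H3, in the reaction `[CH2:7]=[NH+:8][CH2-:2].[CH4:3]>>[CH3:7][NH:8][CH2:2][CH3:3]`. A carbon-carbon bond forms, a carbon-hydrogen bond forms, a carbon-hydrogen bond breaks and a carbon-nitrogen double bond becomes a single bond: this pattern the step shares with the other members of its class, steps that start from two molecules, all from a public data set, all recomputed at one level. In the steps of one class the same bonds change and the same ones share an atom; the members have at most 10 non-hydrogen atoms. What are you looking at on the left of the arrow? One molecule is a chain of three heavy atoms. C7 is a methylene carbon with a double bond to N8. N8 carries one hydrogen and the positive charge. C2 is a methylene carbon bonded to N8, and it carries the negative charge. The other molecule is methane: C3 bears four hydrogens, and H3 is one of them. Which end of the chain takes which atom of the methane? The negatively charged end, C2, takes the carbon C3, and C7, the end with the double bond, takes H3. C7-N8 drops to a single bond. What do you find at the saddle point? There C2, C3, H3, C7 and N8, the reacting atoms, form a ring of five atoms. And what is new in the product, a secondary amine? C2 now bears C3, N8 and two hydrogens. C3 is a methyl group. C7 is a methyl group too, with the former H3 as one of its three hydrogens. N8 is neutral and bears two carbons and its hydrogen. Both barriers count from the separated molecules, at B3LYP-D3(BJ)/def2-SVP, with geometries and harmonic frequencies of that level, as ideal gases at 298.15 K and 1 atm each; in this class two molecules meet at the saddle point. From electronic to Gibbs free energy a barrier adds three changes: zero-point energy, thermal enthalpy, and entropy times minus the temperature. This step's barrier goes from 33.9 kcal/mol in electronic energy to 41.9 kcal/mol in free energy: by +8.0 kcal/mol. The entropy term alone comes to +9.3 kcal/mol: at the saddle point two molecules move as one unit, and free motion has turned into vibration. Counted over 64 of the class's steps, the correction has a median of +9.7 kcal/mol; the middle four fifths reach from +8.0 kcal/mol to +11.4 kcal/mol; the step told here lies at the lower end of that range. With 9.7 kcal/mol added, the electronic barrier met the barrier in free energy within 1.7 kcal/mol in at least four of five counted steps; the same serves for a further step of the class. For this step the sum is 43.6 kcal/mol, the computed barrier 41.9 kcal/mol: a gap of 1.7 kcal/mol, inside the margin.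

How often such an estimate holds was counted on some computed cases of the class; for further cases it may hold less often.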